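Look at what sits on the reacting atoms in `C[N-:1][N+:3]#[C:6]c1ccc([N+](=O)[O-])cc1.CC[C:2]#[CH:7]>>CC[c:2]1[c:6](-c2ccc([N+](=O)[O-])cc2)[n:3][n:1](C)[cH:7]1`. N1 carries a methyl group and the formal negative charge, N3 carries the formal positive charge, and C6 carries the para-nitrophenyl ring. On the alkyne, C2 carries the ethyl group and C7 carries a hydrogen. Two bonds form: C6-C2 and N1-C7. The ring of the drawn product has five atoms.

As drawn, from left to right, this step is a 1,3-dipolar cycloaddition of a nitrile imine to an alkyne.

What would you expect from these structures? The forecaster reasoned that the orbital coefficients would favour C6 meeting C7, so this path should carry an extra cost. The forecaster argued that the para-nitrophenyl ring would stabilise the dipole and slightly raise the barrier. The forecaster judged the dipole reactive and the alkyne a decent partner, and it expected that reactivity to offset these costs. The forecaster reasoned that a charge-separated dipole and an alkyne pi bond would give way to two sigma bonds in a pyrazole ring, so the step should run downhill.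

How high is the climb? Here the level is ωB97M-V/def2-TZVP//B3LYP-D3(BJ)/def2-SVP in the gas phase, energies are told in electronic energy and a barrier is measured from the separated molecules, save where something else is named. The calculation arrives at a 7.3 kcal/mol barrier above the separated molecules, in electronic energy at ωB97M-V/def2-TZVP//B3LYP-D3(BJ)/def2-SVP in the gas phase. The blind forecast of 13.0 kcal/mol for the barrier in electronic energy above the separated molecules at ωB97M-V/def2-TZVP//B3LYP-D3(BJ)/def2-SVP in the gas phase was 5.7 kcal/mol too high.

Now change the kind of energy. Next in line comes an 8.1 kcal/mol barrier above the separated molecules, in electronic energy with zero-point energy at ωB97M-V/def2-TZVP//B3LYP-D3(BJ)/def2-SVP in the gas phase. Enthalpy brings a 7.7 kcal/mol barrier above the separated molecules, in enthalpy at ωB97M-V/def2-TZVP//B3LYP-D3(BJ)/def2-SVP in the gas phase. And free energy? Here you meet a 20.6 kcal/mol barrier above the separated molecules, in free energy (harmonic, 1 atm) at ωB97M-V/def2-TZVP//B3LYP-D3(BJ)/def2-SVP in the gas phase. Treat the low modes apart and you reach a 21.3 kcal/mol barrier above the separated molecules, in free energy (low modes after Grimme, 1 atm) at ωB97M-V/def2-TZVP//B3LYP-D3(BJ)/def2-SVP in the gas phase. The standard state is the reference concentration, for each dissolved species, at which a free energy is quoted. Moving to a molar standard state gives an 18.7 kcal/mol barrier above the separated molecules, in free energy (harmonic, 1 M) at ωB97M-V/def2-TZVP//B3LYP-D3(BJ)/def2-SVP in the gas phase. With the low modes treated apart, that state gives a 19.5 kcal/mol barrier above the separated molecules, in free energy (low modes after Grimme, 1 M) at ωB97M-V/def2-TZVP//B3LYP-D3(BJ)/def2-SVP in the gas phase.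

Where does the count start? You have counted from the separated molecules until now. The two partners also form a complex, and from there you find a 13.8 kcal/mol barrier above the complex of the two partners, in electronic energy at ωB97M-V/def2-TZVP//B3LYP-D3(BJ)/def2-SVP in the gas phase. In free energy the complex gives a 16.4 kcal/mol barrier above the complex of the two partners, in free energy (harmonic, 1 M) at ωB97M-V/def2-TZVP//B3LYP-D3(BJ)/def2-SVP in the gas phase. Counted from the complex of the two partners the barrier in electronic energy at B3LYP-D3(BJ)/def2-SVP in the gas phase is 7.1 kcal/mol higher than counted from the separated molecules. Keep basis-set superposition in mind: with a double-zeta basis, partners that sit close use each other's basis functions, so the complex and the saddle point both come out a few kcal/mol too low relative to the separated molecules.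

Where does the step lead? The path ends with a reaction energy of -108.0 kcal/mol between the minima at the two ends of the path, in electronic energy at ωB97M-V/def2-TZVP//B3LYP-D3(BJ)/def2-SVP in the gas phase. Its counterpart is a reaction energy of -104.1 kcal/mol between the minima at the two ends of the path, in electronic energy at B3LYP-D3(BJ)/def2-SVP in the gas phase. The step also shows a reaction energy of -114.6 kcal/mol between the separate, relaxed molecules of the two sides, in electronic energy at ωB97M-V/def2-TZVP//B3LYP-D3(BJ)/def2-SVP in the gas phase. The blind forecast of -78.0 kcal/mol for the reaction energy in electronic energy between the separate, relaxed molecules of the two sides at ωB97M-V/def2-TZVP//B3LYP-D3(BJ)/def2-SVP in the gas phase was 36.6 kcal/mol too high.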